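Two bonds have to be made in `CC[C:3]#[N+:1][O-:5].N#C[C:2]#[C:6]C#N>>CC[c:3]1[n:1][o:5][c:6](C#N)[c:2]1C#N`: C3-C2 and O5-C6, and no bond has to be broken outright. C3 carries the ethyl group and a triple bond to N1, and N1 carries O5. C2 and C6 are joined by a triple bond, and each bears a cyano group. In the product C3, N1, O5, C6 and C2 make up a five-membered ring, so C3-N1 and C2-C6 stop being triple bonds.

The step drawn here, read from left to right, is a 1,3-dipolar cycloaddition of a nitrile oxide to an alkyne.

What I want pinned down for later: how high is the saddle point between these two molecules, and what exactly does "the barrier" mean when one saddle point can be quoted as several numbers? Which kind of energy, and counted from where?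

The convention for these notes: unless something else is named, an energy here is an electronic energy at ωB97M-V/def2-TZVP on geometries from B3LYP-D3(BJ)/def2-SVP in the gas phase and a barrier is counted from the separated molecules. The calculation gives a barrier of 8.5 kcal/mol above the separated molecules, in electronic energy at ωB97M-V/def2-TZVP//B3LYP-D3(BJ)/def2-SVP in the gas phase.

Now go through the kinds of energy one at a time, starting from that bare value. With zero-point energy included, the step has a barrier of 9.1 kcal/mol above the separated molecules, in electronic energy with zero-point energy at ωB97M-V/def2-TZVP//B3LYP-D3(BJ)/def2-SVP in the gas phase. Enthalpy comes next, with a barrier of 8.5 kcal/mol above the separated molecules, in enthalpy at ωB97M-V/def2-TZVP//B3LYP-D3(BJ)/def2-SVP in the gas phase.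

What enters a rate expression is the gap between the saddle point and its starting state at a chosen temperature and standard state.

For this saddle point the free-energy count comes to a barrier of 19.9 kcal/mol above the separated molecules, in free energy (harmonic, 1 atm) at ωB97M-V/def2-TZVP//B3LYP-D3(BJ)/def2-SVP in the gas phase. The barrier, counted from the separated molecules, rises by 11.4 kcal/mol when free energy (harmonic, 1 atm) takes the place of electronic energy at B3LYP-D3(BJ)/def2-SVP in the gas phase. The low modes after Grimme bring a barrier of 20.3 kcal/mol above the separated molecules, in free energy (low modes after Grimme, 1 atm) at ωB97M-V/def2-TZVP//B3LYP-D3(BJ)/def2-SVP in the gas phase. Then the standard state changes: the harmonic treatment has a barrier of 18.0 kcal/mol above the separated molecules, in free energy (harmonic, 1 M) at ωB97M-V/def2-TZVP//B3LYP-D3(BJ)/def2-SVP in the gas phase, and the low modes after Grimme have a barrier of 18.4 kcal/mol above the separated molecules, in free energy (low modes after Grimme, 1 M) at ωB97M-V/def2-TZVP//B3LYP-D3(BJ)/def2-SVP in the gas phase.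

Next question: from where is the count made? Everything so far starts from the separated molecules. The two partners also form a complex at the reactant end of the path, and that minimum is a starting point of its own. The same saddle point then has a barrier of 14.2 kcal/mol above the complex of the two partners, in electronic energy at ωB97M-V/def2-TZVP//B3LYP-D3(BJ)/def2-SVP in the gas phase. In free energy it has a barrier of 16.2 kcal/mol above the complex of the two partners, in free energy (harmonic, 1 atm) at ωB97M-V/def2-TZVP//B3LYP-D3(BJ)/def2-SVP in the gas phase.

How far apart do the two zeros lie on the geometry level? Counted from the complex of the two partners the barrier in electronic energy at B3LYP-D3(BJ)/def2-SVP in the gas phase is 7.5 kcal/mol higher than counted from the separated molecules. One caution: in a basis of this size each partner borrows the other's basis functions once the two are close, which lowers the complex and the transition state by a few kcal/mol against the separated molecules (basis-set superposition).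

Now the far end of the path, where the ring stands complete. The step has a reaction energy of -78.2 kcal/mol between the minima at the two ends of the path, in electronic energy at ωB97M-V/def2-TZVP//B3LYP-D3(BJ)/def2-SVP in the gas phase. The path shows a reaction energy of -68.2 kcal/mol between the minima at the two ends of the path, in electronic energy at B3LYP-D3(BJ)/def2-SVP in the gas phase.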